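Take the starting structure as drawn, `Fc1cccc(/[CH:3]=[CH:6]/[CH2:7][O:5][CH:4]=[CH2:8])c1`. What sits on the reacting atoms? C3 carries the fluorophenyl ring, with the fluorine meta to the chain, and C3 is double-bonded to C6. C6 is bonded to the methylene C7, C7 to the oxygen O5, and O5 to C4, and C4 is double-bonded to the terminal methylene C8. You are looking at six atoms in a row, and the ring on C3 is the one group on them apart from hydrogen.

Which bonds must change? C8-C3 forms and O5-C7 breaks. C4-O5 rises to a double bond, C7-C6 rises to a double bond, C8-C4 drops to a single bond and C6-C3 drops to a single bond. Written out, the reaction is `Fc1cccc(/[CH:3]=[CH:6]/[CH2:7][O:5][CH:4]=[CH2:8])c1>>Fc1cccc([C@@H:3]([CH2:8][CH:4]=[O:5])[CH:6]=[CH2:7])c1`.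

Where is the fork, then? Both paths make and break those same bonds, the reacting atoms form a ring of six atoms at the transition state, and the paths go by name: one is the boat, the other the chair. The boat ends at `[CH2:7]=[CH:6][C@H:3]([CH2:8][CH:4]=[O:5])c1cccc(F)c1` and the chair at `[CH2:7]=[CH:6][C@@H:3]([CH2:8][CH:4]=[O:5])c1cccc(F)c1` as drawn, but these are mirror images, and each path gives both enantiomers from this achiral reactant.

What would you expect from the structures? The forecaster reasoned that the chair would stagger the partial bonds. It expected that the boat would force the C4 to C8 fragment and the C3 to C7 fragment to lie over one another. The fluorine was thought to be too remote to tell the paths apart. The forecaster argued that no ring or second substituent would favour the boat. The forecaster expected that the chair path would have the lower barrier, and it guessed a figure for the gap.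

Energies are given in electronic energy at ωB97M-V/def2-TZVP//B3LYP-D3(BJ)/def2-SVP in the gas phase, unless something else is named, and a barrier is counted from the reactant at its lowest located minimum. On the order of the two paths, the blind forecast that the chair path would have the lower barrier holds: the barrier in electronic energy above the reactant at its lowest located minimum at ωB97M-V/def2-TZVP//B3LYP-D3(BJ)/def2-SVP in the gas phase on the chair path, 33.8 kcal/mol, is lower than that on the boat path, 38.1 kcal/mol. The blind forecast of 6.0 kcal/mol for the gap by which the chair path would lie below the other, both barriers taken in electronic energy above the reactant at its lowest located minimum at ωB97M-V/def2-TZVP//B3LYP-D3(BJ)/def2-SVP in the gas phase, came out 1.7 kcal/mol too large, which counts as a hit.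

Which path does the calculation single out? The chair path is favoured over the boat path, of the paths computed, and the barrier in electronic energy above the reactant at its lowest located minimum at ωB97M-V/def2-TZVP//B3LYP-D3(BJ)/def2-SVP in the gas phase of the chair path lies 4.3 kcal/mol below that of the boat path. You can set a second pair of barriers beside these: the barrier in electronic energy above the reactant at its lowest located minimum at B3LYP-D3(BJ)/def2-SVP in the gas phase on the boat path, 31.7 kcal/mol, is higher than that on the chair path, 28.5 kcal/mol. What about the far end of each path? The reaction energy in electronic energy between the separate, relaxed molecules of the two sides at ωB97M-V/def2-TZVP//B3LYP-D3(BJ)/def2-SVP in the gas phase on the boat path, -14.2 kcal/mol, and that on the chair path, -14.2 kcal/mol, are about the same.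

Now walk each path to its saddle point. By bond order is meant the Wiberg bond order in the IAO basis, by charge the IAO charge, at B3LYP-D3(BJ)/def2-SVP. On the boat path the optimised structure has lengths of 2.46 Å for C8-C3 and 2.05 Å for O5-C7 at the boat transition state, and at the boat transition state, C8-C3 is less advanced than O5-C7. On the chair path you find lengths of 2.38 Å for C8-C3 and 1.99 Å for O5-C7 at the chair transition state, and O5-C7 is further along than C8-C3 at the chair transition state. Where along the path do these saddle points sit? The transition state is central in both paths.

How is the charge spread over the ring of reacting atoms? The two paths are about the same in the charge on O5, the charge on C7 and the charge on C3, all at the transition state. And C8, the atom at one end of the new bond? The charge on C8 at the boat transition state, -0.34 e, is more negative than that at the chair transition state, -0.31 e.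

Set the two saddle points side by side. O5-C7 at the chair transition state, 1.99 Å, is shorter than that bond at the boat transition state, 2.05 Å, and C8-C3 at the chair transition state, 2.38 Å, is shorter than that bond at the boat transition state, 2.46 Å. Does the C8-C3 distance at the transition state go along with the barrier here?

In this pair the lower barrier in electronic energy above the reactant at its lowest located minimum at ωB97M-V/def2-TZVP//B3LYP-D3(BJ)/def2-SVP in the gas phase goes with the shorter C8-C3 distance at the transition state.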